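Which bonds have to be made and broken in `Fc1cc(F)cc([C:9]#[N+:8][S-:5])c1.CC(C)(C)[C:6]#[CH:2]>>CC(C)(C)[c:6]1[c:9](-c2cc(F)cc(F)c2)[n:8][s:5][cH:2]1`? Read the labels with me. Two bonds form: C9-C6 joins the carbon next to N8 to the alkyne carbon that bears the tert-butyl group, and S5-C2 joins the sulfur to the alkyne carbon that bears the hydrogen. Nothing breaks outright: C9-N8 and C6-C2, both drawn triple on the left, stand as ring bonds on the right. The product carries a five-membered ring of S5, N8, C9, C6 and C2, with the difluorophenyl group on C9 and the tert-butyl group on C6.

The step drawn here, read from left to right, is a 1,3-dipolar cycloaddition of a nitrile sulfide to an alkyne.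

Where do the geometries come from? The saddle point and the minima on both sides were optimised at B3LYP-D3(BJ)/def2-SVP, and every other level you meet here is a single point on those geometries. Two questions are open for you now. How high is the barrier at that level, and what does each of the other levels do to it? Fix the convention: unless something else is named, an energy here is an electronic energy at B3LYP-D3(BJ)/def2-SVP in the gas phase, and a barrier is counted from the separated molecules.

Start with the shifts, and with the correction term that this level's name carries: at B3LYP-D3(BJ)/def2-SVP, in electronic energy, the D3(BJ) dispersion term lowers the barrier, counted from the separated molecules, by 10.0 kcal/mol. What about a new basis set on the same functional? Going from B3LYP-D3(BJ)/def2-SVP to B3LYP-D3(BJ)/def2-TZVP//B3LYP-D3(BJ)/def2-SVP, in electronic energy in the gas phase, raises the barrier, counted from the separated molecules, by 2.2 kcal/mol. And a different level altogether? Going from B3LYP-D3(BJ)/def2-SVP to M06-2X/6-31G(d)//B3LYP-D3(BJ)/def2-SVP, in electronic energy in the gas phase, raises the barrier, counted from the separated molecules, by 4.4 kcal/mol. Two levels remain, with one name for the method and two basis sets. Take the first: going from B3LYP-D3(BJ)/def2-SVP to ωB97X-D/6-311+G(d,p)//B3LYP-D3(BJ)/def2-SVP, in electronic energy in the gas phase, raises the barrier, counted from the separated molecules, by 4.1 kcal/mol. Now the second: going from B3LYP-D3(BJ)/def2-SVP to ωB97X-D/def2-SVP//B3LYP-D3(BJ)/def2-SVP, in electronic energy in the gas phase, raises the barrier, counted from the separated molecules, by 2.8 kcal/mol.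

Now for the barriers themselves, in the same order, with the geometry's own level in front. In the calculation, on the geometries optimised at B3LYP-D3(BJ)/def2-SVP, the saddle point's and those of the minima on both sides, the barrier in electronic energy above the separated molecules in the gas phase comes to 11.9 kcal/mol at B3LYP-D3(BJ)/def2-SVP, 21.9 kcal/mol at B3LYP/def2-SVP, 14.1 kcal/mol at B3LYP-D3(BJ)/def2-TZVP, 16.3 kcal/mol at M06-2X/6-31G(d), 16.1 kcal/mol at ωB97X-D/6-311+G(d,p) and 14.7 kcal/mol at ωB97X-D/def2-SVP.

What about the far end of the step, the product `CC(C)(C)c1csnc1-c1cc(F)cc(F)c1` against the separated molecules? You can walk through the same levels in the same order once more. The walk opens with a reaction energy in electronic energy between the separate, relaxed molecules of the two sides at B3LYP-D3(BJ)/def2-SVP in the gas phase that comes to -75.1 kcal/mol. Next comes a reaction energy in electronic energy between the separate, relaxed molecules of the two sides at B3LYP/def2-SVP//B3LYP-D3(BJ)/def2-SVP in the gas phase that comes to -63.6 kcal/mol, and then a reaction energy in electronic energy between the separate, relaxed molecules of the two sides at B3LYP-D3(BJ)/def2-TZVP//B3LYP-D3(BJ)/def2-SVP in the gas phase that comes to -72.4 kcal/mol. The third stop is a reaction energy in electronic energy between the separate, relaxed molecules of the two sides at M06-2X/6-31G(d)//B3LYP-D3(BJ)/def2-SVP in the gas phase that comes to -78.7 kcal/mol. The pair with one method name closes the walk, with a reaction energy in electronic energy between the separate, relaxed molecules of the two sides at ωB97X-D/6-311+G(d,p)//B3LYP-D3(BJ)/def2-SVP in the gas phase that comes to -80.3 kcal/mol and a reaction energy in electronic energy between the separate, relaxed molecules of the two sides at ωB97X-D/def2-SVP//B3LYP-D3(BJ)/def2-SVP in the gas phase that comes to -83.5 kcal/mol.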